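`O=c1o[cH:8][c:2](C(F)(F)F)[cH:3][cH:6]1.c1csc([C:7]#[CH:1])c1>>O=C1O[C@@H:8]2[C:2](C(F)(F)F)=[CH:3][C@H:6]1[CH:1]=[C:7]2c1cccs1`

`O=c1o[cH:8][c:2](Cl)[cH:3][cH:6]1.c1csc([C:7]#[CH:1])c1>>O=C1O[C@H:8]2[C:2](Cl)=[CH:3][C@@H:6]1[CH:1]=[C:7]2c1cccs1`

The pair shown is made of two reactions of a single class: from left to right as drawn, a Diels-Alder reaction of a 2-pyrone with an alkyne each time.

Where the trifluoromethyl member carries a trifluoromethyl group on C2, the chloro member carries a chlorine atom. On the left-hand side of each reaction stand a pyrone and a thiophene ring that carries an alkyne. The pyrone is a six-membered ring in which the ring oxygen joins the carbonyl carbon to C8, and the carbonyl carbon is bonded to C6; the remaining ring path runs through C8, C2, C3 and C6. In the alkyne, C7 bears the thiophene ring and C1 bears a hydrogen. On the right-hand side of each reaction stands one molecule, a bridged bicyclic lactone with C6 and C8 as bridgeheads. Two bonds form: C6-C1 and C8-C7. No connection between two atoms is gone, but drawn bond orders change. C6-C3 drops to a single bond, and C2-C8 drops to a single bond. C3-C2 rises to a double bond. C1-C7, a triple bond on the left-hand side, is a double bond on the right-hand side. The changed group stands on C2 on each side. C2 takes no new bond partner; it is an end of C2-C8 and of C3-C2, and it is next to C8, an end of the new bond C8-C7. C3 stands between C2 and C6, the end of the new bond C6-C1.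

One definition serves both members: right-hand side less left-hand side, taken between the separate, relaxed molecules of the two sides; structures are not part of the comparison: reactants and products are the gas-phase ones in both media; the reaction energies compared are electronic ones, from the single level B3LYP-D3(BJ)/def2-SVP; a difference of 1.0 kcal/mol or less is too close to call; above that, the lower reaction energy is the more negative or less positive one.

The trifluoromethyl member's reaction energy in the gas phase amounts to -39.5 kcal/mol, the chloro member's to -40.6 kcal/mol: a difference of 1.1 kcal/mol, and the chloro member lies lower.

In a conductor-like polarizable continuum model of acetonitrile the reaction energy of the trifluoromethyl member is -38.5 kcal/mol and that of the chloro member -39.2 kcal/mol: too close to call, the difference being 0.7 kcal/mol.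

On paper, the chloro member's reaction forwards and the trifluoromethyl member's backwards add up to an exchange, whose energy is the chloro member's reaction energy less the trifluoromethyl member's.

Between the gas phase and the conductor-like model of acetonitrile the shifts in reaction energy are +1.0 kcal/mol for the trifluoromethyl member, +1.4 kcal/mol for the chloro member; the difference was -1.1 kcal/mol and becomes -0.7 kcal/mol: a change of 0.4 kcal/mol.

Within the class (533 counted pairs from 315 reactions), a reaction energy shifts by 2.0 kcal/mol in the median, a difference by 0.5 kcal/mol (sizes only); eight in ten differences change by 0.9 kcal/mol at most; for the 414 pairs that can be ranked in the gas phase, the ranking in the conductor-like model of acetonitrile is the same in 383, reversed in none and too close to call in 31; that count includes this pair.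

On a further pair from this class, take the difference in the conductor-like model of acetonitrile to be its value in the gas phase: within 0.9 kcal/mol of that value eight times out of ten; in 383 of the 414 ranked pairs the lower member stays the same; the 0.5 kcal/mol of a difference compares with 2.0 kcal/mol for a reaction energy on its own: at least double; the 0.9 kcal/mol reflects how the differences scatter, not how accurate the continuum model is.

Carried over unchanged, this pair's difference would be off by 0.4 kcal/mol, within the 0.9 kcal/mol allowed; and a ranking is possible in the gas phase (the chloro member lower) but not in the conductor-like model of acetonitrile.

How often such an estimate holds was counted on some computed cases of the class; for further cases it may hold less often.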